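`CN(N)[C:4](=[O:8])[O:2][CH:7](C)[CH3:9]`

Six atoms carry all the change at the saddle point: H9, C9, C7, O2, C4 and O8 form a ring of six reacting atoms there. The starting molecule is `CC(C)OC(=O)N(C)N`, written with labels as `CN(N)[C:4](=[O:8])[O:2][CH:7](C)[CH3:9]`. Reading it off the drawing, O2 links the carbonyl carbon C4 to C7, C7 bears the methyl carbon C9, and H9 is one hydrogen on C9. O8 is the carbonyl oxygen on C4.

What has to happen for `[CH2:9]=[CH:7]C` and `CN(N)[C:4](=[O:2])[OH:8]` to come out? The O8-H9 bond forms. The C9-H9 bond breaks, and the C7-O2 bond breaks. C7-C9 rises to a double bond, C4-O2 rises to a double bond, and C4-O8 drops to a single bond. All of that is plain from the two drawings.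

How high is the saddle point of this step, and how much does that number depend on the level named beside it? Before any energy, the convention has to be fixed: the level is B3LYP-D3(BJ)/def2-SVP in the gas phase and the energies are given in electronic energy, unless something else is named; a barrier is counted from the minimum at the reactant end of the path. The saddle point and the minima on both sides were optimised at that level; every other level is a single point on those structures.

What does the dispersion term do here? By the computed energies, at B3LYP-D3(BJ)/def2-SVP, in electronic energy, the D3(BJ) dispersion term moves the barrier, counted from the minimum at the reactant end of the path, by 0.1 kcal/mol, which counts as about the same.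

What does going to another level do to the barrier? For the next level by name, in electronic energy in the gas phase, the change from B3LYP-D3(BJ)/def2-SVP to M06-2X/def2-TZVP//B3LYP-D3(BJ)/def2-SVP raises the barrier, counted from the minimum at the reactant end of the path, by 6.0 kcal/mol. For the remaining level, in electronic energy in the gas phase, the change from B3LYP-D3(BJ)/def2-SVP to ωB97M-V/def2-TZVP//B3LYP-D3(BJ)/def2-SVP raises the barrier, counted from the minimum at the reactant end of the path, by 3.5 kcal/mol.

Now the barriers themselves can be set side by side: keeping the structures of the saddle point and of the minima on both sides as B3LYP-D3(BJ)/def2-SVP gave them, the barrier in electronic energy above the minimum at the reactant end of the path in the gas phase is 41.5 kcal/mol at B3LYP-D3(BJ)/def2-SVP, 41.4 kcal/mol at B3LYP/def2-SVP, 47.5 kcal/mol at M06-2X/def2-TZVP and 45.1 kcal/mol at ωB97M-V/def2-TZVP.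

One question is still open: where does the product end lie relative to the reactant end? At the geometry's own level the calculation gives a 13.4 kcal/mol reaction energy in electronic energy between the minima at the two ends of the path at B3LYP-D3(BJ)/def2-SVP in the gas phase. With the dispersion term left out there is an 11.9 kcal/mol reaction energy in electronic energy between the minima at the two ends of the path at B3LYP/def2-SVP//B3LYP-D3(BJ)/def2-SVP in the gas phase. The third level yields a 12.9 kcal/mol reaction energy in electronic energy between the minima at the two ends of the path at M06-2X/def2-TZVP//B3LYP-D3(BJ)/def2-SVP in the gas phase. The fourth comes out with a 12.5 kcal/mol reaction energy in electronic energy between the minima at the two ends of the path at ωB97M-V/def2-TZVP//B3LYP-D3(BJ)/def2-SVP in the gas phase.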